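Bonds that change in `CC[CH:5]=[C:4]=O.CCC=[C:1]=[O:9]>>CC/C=[C:1]1/[C@H:5](CC)[C:4](=O)[O:9]1`: C5-C1 and C4-O9 are the new ones, C5-C4 drops to a single bond, and C1-O9 drops to a single bond. Nothing breaks outright, and no atom leaves. Both reactants are the same molecule, ethylketene, `CCC=C=O`. Only the labels tell the two apart.

Write out each partner. In the one carrying C5 and C4, C5 bears a hydrogen and an ethyl group and is double-bonded to C4, and C4 is double-bonded to an oxygen with no label. In the other, C1 is double-bonded to O9 on one side and, on the other side, to a carbon bearing a hydrogen and an ethyl group. So one molecule reacts through a carbon-carbon double bond and the other through a carbon-oxygen double bond.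

Now walk around the product: C1 to C5, C5 to C4, C4 to O9, O9 back to C1. That is a four-membered ring of three carbons and one oxygen.

Atom by atom, in the product: C5 keeps its hydrogen and ethyl group, has single bonds to C1 and C4, and is the one stereocentre as drawn. C4 keeps its carbonyl oxygen and has single bonds to C5 and O9. That makes the ring a lactone. C1 has single bonds to C5 and O9 and keeps its double bond to the carbon with the ethyl group, which now stands outside the ring. O9 is the ring oxygen, singly bonded to C1 and C4. Valence check: C1, C4 and C5 each have four bonds, counting a double bond as two, and O9 has two.

Next question: how high is the barrier on the way to this lactone?

Each number in a solvent rests on single points at the gas-phase geometries, in electronic energy at B3LYP-D3(BJ)/def2-SVP, and is set against the gas phase; the barrier is counted from the complex of the two partners; up to 0.5 kcal/mol counts as about the same. For this step the calculation finds a barrier of 20.9 kcal/mol in the gas phase. In the conductor-like model acetonitrile lowers the barrier by 6.8 kcal/mol and toluene lowers it by 3.6 kcal/mol. In SMD acetonitrile lowers the barrier by 7.1 kcal/mol and toluene lowers it by 3.3 kcal/mol. The conductor-like model and SMD lie within 0.5 kcal/mol of each other in the barrier, for each solvent. The charges are IAO charges. As drawn, the labelled atoms are C5 and C4 of one partner and C1 and O9 of the other; at them C5-C1 and C4-O9 form, and C5-C4 and C1-O9 each drop to a single bond. The labelled atoms bear about as much charge, whatever its sign, at the transition state as at the reactant end of the path. In every 100 steps computed alike whose labelled atoms bear about as much charge, signs aside, at the transition state, acetonitrile in the conductor-like model lowers the barrier in 51, raises it in 16 and leaves it about the same in 33: this step belongs to the 51 with the lower barrier; in SMD acetonitrile lowers this step's barrier.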